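On seeing the structures the forecaster thought of four atoms in the drawn reaction. That reaction is `[H]/N=[C:3](/C)[N:9](C)C.N[N:4]=[CH2:1]>>[H]/N=[C:3](/C)[N:4](N)[CH2:1][N:9](C)C`. Partner A is `[CH2:1]=[N:4]N`, which bears C1 and N4, and partner B is `[H]/N=[C:3](/C)[N:9](C)C`, which bears C3 and N9. N9 carries two methyl groups and is bonded to C3, which also bears a methyl group and an imino group. C1 is a methylene end joined by a double bond to N4, and N4 bears an amino group. N9-C1 and C3-N4 form, N9-C3 breaks and C1-N4 drops to a single bond.

The forecaster pictured a single motion in which N9 would pass from C3 to C1 and N4 would take its place on C3. It reasoned that a metathesis-like step across a carbon-nitrogen double bond would be orbitally awkward. The lone pair of N4 would have to attack C3 as N9 departed and bonded to C1 in a four-membered ring. The substituents were expected to help a little. N9 should be a good nucleophile toward C1, and C3 should be activated by the neighbouring imino nitrogen. The terminal amino group should raise the nucleophilicity of N4. The forecaster argued that the dimethylamino group would still have to give up a strong conjugated bond to C3. From these points the forecaster inferred a value for the barrier. For the geometry the forecaster reasoned that the attack of N4 on the activated C3 would run ahead. It expected C3-N4 to be fairly well formed. It reasoned that N9-C1 would lag because the departing N9 would still be partly held by C3. It concluded that one bond largely made and the other partly made would put the transition state at the centre of the path.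

The height of the barrier comes next. Unless something else is named, an energy here is an electronic energy at ωB97M-V/def2-TZVP on geometries from B3LYP-D3(BJ)/def2-SVP in the gas phase, and a barrier is counted from the complex of the two partners. From the isolated partners the calculation first offers a barrier in electronic energy above the separated molecules at B3LYP-D3(BJ)/def2-SVP in the gas phase that comes to 45.7 kcal/mol. The climb that counts here comes out as a barrier in electronic energy above the complex of the two partners at ωB97M-V/def2-TZVP//B3LYP-D3(BJ)/def2-SVP in the gas phase that comes to 53.6 kcal/mol. The blind forecast of 38.0 kcal/mol for the barrier in electronic energy above the complex of the two partners at ωB97M-V/def2-TZVP//B3LYP-D3(BJ)/def2-SVP in the gas phase lies 15.6 kcal/mol under the calculated value. The step as a whole has a reaction energy in electronic energy between the minima at the two ends of the path at ωB97M-V/def2-TZVP//B3LYP-D3(BJ)/def2-SVP in the gas phase that comes to -5.4 kcal/mol.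

What goes into the climb? Partner A brings an electronic distortion energy of partner A of 25.8 kcal/mol at B3LYP-D3(BJ)/def2-SVP in the gas phase. Partner B brings an electronic distortion energy of partner B of 20.7 kcal/mol at B3LYP-D3(BJ)/def2-SVP in the gas phase. Against these stands an electronic interaction energy of -0.7 kcal/mol between the two distorted partners at the transition state at B3LYP-D3(BJ)/def2-SVP in the gas phase. Among the frontier orbitals, the gap from the HOMO of partner A to the LUMO of partner B at B3LYP-D3(BJ)/def2-SVP, 7.3 eV, is larger than the gap from the HOMO of partner B to the LUMO of partner A at B3LYP-D3(BJ)/def2-SVP, 6.2 eV.

How long are the two forming bonds at the saddle point? The path ends with N9-C1 measuring 1.44 Å at the product end of the path, and the optimised saddle point has N9-C1 measuring 1.65 Å at the transition state. The forecast of 2.05 Å for N9-C1 is 0.40 Å longer than the calculated value. The second forming bond ends with C3-N4 measuring 1.39 Å at the product end of the path, and the saddle point has C3-N4 measuring 2.11 Å at the transition state. The forecast of 1.70 Å for C3-N4 is 0.41 Å shorter than the calculated value. The third changing bond shows N9-C3 measuring 1.38 Å at the reactant end of the path and N9-C3 measuring 1.60 Å at the transition state.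

What do the atoms of the ring carry? The bond orders are of Wiberg's kind, in the IAO basis and the charges are IAO charges, at B3LYP-D3(BJ)/def2-SVP. The methylene end shows a charge of -0.23 e on C1 at the reactant end of the path and a charge of -0.01 e on C1 at the transition state. Its neighbour shows a charge of -0.15 e on N4 at the reactant end of the path and a charge of -0.42 e on N4 at the transition state. Between the molecules, partner A has taken up 0.25 e of charge at the transition state, and partner B has given up 0.25 e of charge at the transition state.

How far has each bond come at the saddle point? The two forming bonds carry N9-C1 with a bond order of 0.70 at the transition state and C3-N4 with a bond order of 0.30. The other two bonds of the ring show N9-C3 with a bond order of 0.78 and C1-N4 with a bond order of 1.23. N9-C1 stands at 68% of its change in bond order, while C3-N4 stands at 26% of its change in bond order. The blind forecast that C3-N4 would run ahead of N9-C1 does not hold. N9-C3 stands at 34% of its change in bond order, and the three forming and breaking bonds have made 43% of their change in bond order on average. The same structure has a synchronicity of 0.70 at the transition state. The path has a single stage. The blind forecast that the transition state would be central holds: this is a central transition state.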